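`CC(=O)[N-:3][N+:5](C)=[CH2:8].CC(C)[C:7]#[CH:2]>>CC(=O)[N:3]1[N:5](C)[CH2:8][C:7](C(C)C)=[CH:2]1`

`CC(=O)[N-:3][N+:5](C)=[CH2:8].c1ccc([C:7]#[CH:2])nc1>>CC(=O)[N:3]1[N:5](C)[CH2:8][C:7](c2ccccn2)=[CH:2]1`

The two reactions drawn here belong to one class: read from left to right, each is a 1,3-dipolar cycloaddition of an azomethine imine to an alkyne.

One thing differs between the two structures: the group on C7 of the alkyne, isopropyl in the isopropyl member and 2-pyridyl in the 2-pyridyl member. The azomethine imine is the same molecule in both, a chain of N3, N5 and C8. N3 carries an acetyl group and the formal negative charge. N5 carries a methyl group and the formal positive charge. C8 is a methylene end, double-bonded to N5. The alkyne is terminal in each member: C2 carries a hydrogen and C7 carries the varied group. In the isopropyl member that group is attached through its central carbon, which holds two methyl groups. In the 2-pyridyl member it is attached through the ring carbon next to the ring nitrogen.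

Two bonds form in each member: C8-C7 and N3-C2. No bond breaks. C8-N5 drops to a single bond. C7-C2, triple in the alkyne, is double in the product. The varied group sits directly on C7, an atom that gains a new bond to C8.

Each product holds a new five-membered ring and carries no formal charges. Around that ring the atoms run N3, N5, C8, C7, C2, with the acetyl group on N3, the methyl group on N5 and the varied group on C7.

The level and the medium stay the same throughout: B3LYP-D3(BJ)/def2-SVP, in the gas phase; for either member a barrier is the height above the separated molecules; which barrier is the lower is said only for gaps over 1.0 kcal/mol; the geometries come from B3LYP-D3(BJ)/def2-SVP for both kinds of energy, the harmonic frequencies from the same level; 298.15 K and 1 atm, ideal gas, are the conditions of the free energies; from two separated molecules a barrier in free energy also counts the free motion that is lost when the two move as one at the saddle point, which the electronic energy leaves out.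

For the isopropyl member the barrier in electronic energy is 8.7 kcal/mol, for the 2-pyridyl member it is 3.5 kcal/mol; between the two lies a gap of 5.2 kcal/mol, the 2-pyridyl member being the lower.

The barriers in free energy are 22.5 kcal/mol for the isopropyl member and 17.0 kcal/mol for the 2-pyridyl member: the two lie 5.5 kcal/mol apart, and the 2-pyridyl member has the lower barrier.

The barriers move by +13.8 kcal/mol for the isopropyl member and by +13.5 kcal/mol for the 2-pyridyl member between electronic energy and free energy: the gap (the 2-pyridyl member's barrier less the isopropyl member's) goes from -5.2 kcal/mol to -5.5 kcal/mol and so moves by 0.3 kcal/mol.

Among 99 counted pairs that 121 reactions of the class form, a gap moves by 0.6 kcal/mol in the median where a barrier moves by 13.4 kcal/mol (sizes alone), and by 1.1 kcal/mol or less in eight pairs of ten; counted over the 71 pairs whose gap is called in electronic energy: the same order in free energy in 62, the other order in none, too close to call in 9; the count takes in this pair too.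

As for a further pair of this class, take the gap in electronic energy as the estimate of the gap in free energy, usually to within 1.1 kcal/mol; a single barrier is another matter: its median move, 13.4 kcal/mol, is at least twice the gap's, 0.6 kcal/mol; how true the harmonic treatment is lies outside these numbers.

For this pair the gap's move is 0.3 kcal/mol: within the 1.1 kcal/mol that covers eight cases of ten; and the order stands: the lower barrier is the 2-pyridyl member's in electronic energy and in free energy.

How often such an estimate holds was counted on some computed cases of the class; for further cases it may hold less often.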